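The forecaster pictured a strong carbanion attacking an electrophilic carbonyl carbon. Now look at the drawing with your own eyes, and let us go through its parts. As drawn, from left to right, this step is a 1,2-addition of a nucleophile to the carbonyl group of an unsaturated carbonyl compound. Partner A is `[C-:1]#CC`, which bears C1, and partner B is `C=C(Cl)[CH:8]=[O:9]`, which bears C8 and O9.

What can you read off these two structures? Partner A is a chain of three carbons: a methyl group, then a triple bond, and at the end C1 with the formal negative charge. Partner B has C8 as an aldehyde carbon, holding one hydrogen and doubly bonded to O9. Its other neighbour bears the chlorine and ends in a methylene group. Which bonds must change? C1-C8 forms, and C8-O9 drops to a single bond. O9 then carries the negative charge in the product. C8 ends up with four different groups around it: hydrogen, oxygen, the alkyne chain and the chlorine-bearing carbon. You count one new bond, and nothing breaks.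

So what would somebody with only these drawings say? The forecaster reasoned that the chlorine should make C8 more electrophilic. The forecaster judged the addition strongly exothermic because a carbon-carbon sigma bond would form and the charge would move onto the more electronegative oxygen. The forecaster inferred an early transition state with the forming bond still long. The forecaster thought the carbanion would already be poised near the carbonyl in the complex of the two partners, and it expected a barrier to match from that starting point. It guessed one figure for that barrier and one for the C1-C8 distance at the transition state.

Now to the calculation, and you start with the frontier orbitals. Which pairing of a filled and an empty orbital lies closer? Partner A comes with the HOMO of partner A at -5.9 eV at B3LYP-D3(BJ)/ma-def2-SVP (with p functions on hydrogen) and the LUMO of partner A at 0.5 eV at B3LYP-D3(BJ)/ma-def2-SVP (with p functions on hydrogen). Partner B comes with the HOMO of partner B at -7.9 eV at B3LYP-D3(BJ)/ma-def2-SVP (with p functions on hydrogen) and the LUMO of partner B at -2.5 eV at B3LYP-D3(BJ)/ma-def2-SVP (with p functions on hydrogen). The gap from the HOMO of partner B to the LUMO of partner A at B3LYP-D3(BJ)/ma-def2-SVP (with p functions on hydrogen), 8.4 eV, is larger than the gap from the HOMO of partner A to the LUMO of partner B at B3LYP-D3(BJ)/ma-def2-SVP (with p functions on hydrogen), 3.4 eV.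

How high is the climb to the saddle point? One convention comes in here: unless something else is named, an energy here is an electronic energy at ωB97M-V/def2-TZVP on geometries from B3LYP-D3(BJ)/ma-def2-SVP (with p functions on hydrogen) in a conductor-like polarizable continuum model of dimethyl sulfoxide, and a barrier is counted from the complex of the two partners; the geometries were optimised in that medium too. On the geometries optimised at B3LYP-D3(BJ)/ma-def2-SVP (with p functions on hydrogen), the saddle point's and those of the minima on both sides, the barrier in electronic energy above the complex of the two partners in a conductor-like polarizable continuum model of dimethyl sulfoxide comes to 3.4 kcal/mol at B3LYP-D3(BJ)/ma-def2-SVP (with p functions on hydrogen), 3.6 kcal/mol at B3LYP-D3(BJ)/def2-TZVP, 4.1 kcal/mol at M06-2X/def2-TZVP, 4.8 kcal/mol at ωB97X-D/def2-TZVP and 4.2 kcal/mol at ωB97M-V/def2-TZVP. The blind forecast of 6.0 kcal/mol for the barrier in electronic energy above the complex of the two partners at ωB97M-V/def2-TZVP//B3LYP-D3(BJ)/ma-def2-SVP (with p functions on hydrogen) in a conductor-like polarizable continuum model of dimethyl sulfoxide was 1.8 kcal/mol too high, which counts as a hit.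

What does the continuum do to that climb? Three media can be set beside one another. Take the medium used for the geometries: going from the gas phase to a conductor-like polarizable continuum model of dimethyl sulfoxide at B3LYP-D3(BJ)/ma-def2-SVP (with p functions on hydrogen), both on the geometries optimised in a conductor-like polarizable continuum model of dimethyl sulfoxide, in electronic energy, raises the barrier, counted from the complex of the two partners, by 5.5 kcal/mol. For a second medium, going from the gas phase to a conductor-like polarizable continuum model of dichloromethane at B3LYP-D3(BJ)/ma-def2-SVP (with p functions on hydrogen), both on the geometries optimised in a conductor-like polarizable continuum model of dimethyl sulfoxide, in electronic energy, raises the barrier, counted from the complex of the two partners, by 4.9 kcal/mol. And for a third, going from the gas phase to a conductor-like polarizable continuum model of water at B3LYP-D3(BJ)/ma-def2-SVP (with p functions on hydrogen), both on the geometries optimised in a conductor-like polarizable continuum model of dimethyl sulfoxide, in electronic energy, raises the barrier, counted from the complex of the two partners, by 5.5 kcal/mol.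

What of the whole path, then? Here you meet a reaction energy of -16.2 kcal/mol in electronic energy between the minima at the two ends of the path at ωB97M-V/def2-TZVP//B3LYP-D3(BJ)/ma-def2-SVP (with p functions on hydrogen) in a conductor-like polarizable continuum model of dimethyl sulfoxide.

Now go to the saddle point itself. How far apart are the two reacting carbons there? The optimised structure has C1-C8 at 2.55 Å at the transition state. The forecast of 2.30 Å for C1-C8 was 0.25 Å too short. For scale, take C1-C8 at 1.50 Å at the product end of the path.

What do the electrons do at that point? Bond orders are Wiberg bond orders in the IAO basis and charges are IAO charges, at B3LYP-D3(BJ)/ma-def2-SVP (with p functions on hydrogen). Follow C1 along the path: the calculation has C1 with a charge of -0.77 e at the reactant end of the path, then C1 with a charge of -0.61 e at the transition state. For C8 you read C8 with a charge of 0.27 e at the reactant end of the path, then C8 with a charge of 0.26 e at the transition state. Counted over whole molecules, partner A has given up 0.19 e of charge at the transition state, and partner B has taken up 0.19 e of charge at the transition state.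

Bond orders come next. Here you find a C1-C8 bond order of 0.19 at the transition state and a C8-O9 bond order of 1.71. How far along is the forming bond? C1-C8 has covered 18% of the way to its product bond order. The blind forecast that the transition state would be early holds: the transition state is early.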